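Which bonds change in the step `CC(C)(C)[C:2]1=[CH:10][C@H:7]2[C:6](C)=[CH:4][C@@H:3]1[C:9](=O)[O:5]2>>CC(C)(C)[c:2]1[cH:3][cH:4][c:6](C)[cH:7][cH:10]1.O=[C:9]=[O:5]`, and what stands at its reacting atoms?

The reacting carbons C3 and C7 each carry one hydrogen; C3 stands next to C2, which bears the tert-butyl group, and C7 stands next to C6, which bears the methyl group. C9 is the carbonyl carbon of the bridge, and O5 is the bridge oxygen that links it to C7. As drawn, from left to right, this step is a retro-Diels-Alder loss of carbon dioxide from the bicyclic adduct of a 2-pyrone and an alkyne.

The reactant is a single molecule: a six-membered carbon ring with two ring double bonds, spanned by a two-atom lactone bridge. The product side holds two molecules. One is carbon dioxide, made of C9, O5 and the carbonyl oxygen. The other is a benzene ring, with the tert-butyl group on C2 and the methyl group on C6, para to each other. Two bonds break: C3-C9 and C7-O5, the bonds that tie the bridge to the ring. The drawing marks no new bond between atoms that were apart in the reactant. O5-C9 rises to a double bond, beside the carbonyl bond already at C9. In the benzene ring of the product side, C3-C4, C3-C2, C6-C7 and C7-C10 gain double-bond character, while C4-C6 and C2-C10, drawn double in the reactant, lose part of theirs.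

Both reaction energies are taken between the separate, relaxed molecules of the two sides, the reactant side's energy being taken off the product side's; throughout this class one molecule becomes two; energies, geometries and harmonic frequencies alike come from B3LYP-D3(BJ)/def2-SVP, gas phase. For this step the calculation gives a reaction energy of -42.2 kcal/mol in electronic energy and of -44.5 kcal/mol with zero-point energy: its correction is -2.3 kcal/mol. Every vibration keeps some energy even at absolute zero, its zero-point energy; one molecule ends as two, so some vibrations have turned into free motion, and the product side holds less zero-point energy. Taking every class together, over 8,144 computed steps in which one molecule becomes two, none larger than 24 non-hydrogen atoms, the median correction is -3.8 kcal/mol, four in five from -5.0 kcal/mol to -2.4 kcal/mol; a step of an unknown class can go by this: take 3.8 kcal/mol off its electronic reaction energy, give or take 1.4 kcal/mol. Within the class, over 367 counted steps, the correction has its median at -2.1 kcal/mol; -2.4 kcal/mol to -1.6 kcal/mol holds four of five; this step lies inside that range. Knowing the class sharpens the estimate: take 2.1 kcal/mol off the electronic reaction energy of a further step to reach the one with zero-point energy, margin 0.5 kcal/mol, as far as that range reaches from the median; it is the correction's spread that the margin measures: how accurate the reaction energy is at this level is another matter. For this step the coarser estimate is -46.0 kcal/mol, the computed value -44.5 kcal/mol: 1.5 kcal/mol away, outside the coarser rule's margin of 1.4 kcal/mol. With the class's median instead, -42.2 kcal/mol less 2.1 kcal/mol makes -44.3 kcal/mol, 0.2 kcal/mol away from the computed -44.5 kcal/mol, inside the class's margin of 0.5 kcal/mol; on this step the class's rule is the closer of the two.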